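`[c:2]12c(ccc([cH:7]1)Cl)nc([c:10]([CH2:6]CO)[c:8]2-[c:1]1[c:9]([Cl:4])ccc[cH:3]1)Nn1c2ccccc2nn1`

A: The part that moves is the chlorophenyl ring on C8, which turns about C8-C1 against the quinoline core in `[c:2]12c(ccc([cH:7]1)Cl)nc([c:10]([CH2:6]CO)[c:8]2-[c:1]1[c:9]([Cl:4])ccc[cH:3]1)Nn1c2ccccc2nn1`. The core also carries a hydroxyethyl chain on C10, an amino link to a benzotriazole on the carbon beside C10, and a chlorine on its outer ring.

B: A neural network potential named OrbMol v2 produced the energies and structures.

A: What does the step do?

B: The step is a rotation about the bond that joins two aromatic rings, through the plane.

A: Which atoms flank the bond?

B: Around C8-C1, C10 bears a methylene carbon, C2 belongs to a fused ring, C9 bears a chlorine and C3 bears a hydrogen. In the flat form C10 lines up with C3, and C2 with C9.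

A: A second flat form, C10 beside C9, was left out.

B: The forecaster, with only the drawing, judged that a substituted neighbour on one flank and a peri hydrogen on the other held the rings almost perpendicular at the start, with conjugation across C8-C1 unable to compete. The chlorine and the uneven flanks, the forecaster reasoned, tipped them a little off square. This passage looked like the easier of the flat routes, with chlorine sliding past the peri hydrogen and H3 past the methylene bearing H6, whereas the other route forced chlorine against the methylene. Even so, the forecaster judged the contact between Cl4 and H7 severe and that between the methylene and H3 significant. In the flat region the forecaster pictured the central bond stretching, the angles at C8 and C1 splaying, and both rings buckling, with Cl4 and H7 moving to opposite faces. The hydroxyethyl chain was pictured standing upright from the ring with its oxygen end out of the way, and the amino-benzotriazole group seemed too remote to matter beyond slight buttressing of the chain. Treating the case as a heavily ortho-substituted biaryl with a peri contact, the forecaster committed to a barrier from that family.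

A: What did the calculation find for the shape?

B: The twist of one ring against the other goes from about 85° before the turn to 8° at the saddle and to about 80° after the turn. The forecast of 84° for the twist at the start was about 1° too narrow. The dihedral angle C10-C8-C1-C9 measures 179° in the transition structure.

A: And the contacts?

B: On the edge where C10 faces C3, the closest contact at the saddle point is H6···H3 at 1.85 Å. On the edge where C2 faces C9, the closest contact at the transition state is H7···Cl4 at 2.52 Å.

A: What about the bond and the angle at C1?

B: C8-C1 goes from 1.49 Å before the turn to 1.51 Å at the saddle point and to 1.49 Å after the turn. The angle C8-C1-C3 is 120° before the turn, 116° at the transition state and 121° after the turn.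

A: And the energy?

B: The scale is gas-phase electronic energy, from the first minimum, unless noted. The path makes a climb of 43.8 kcal/mol in electronic energy to the saddle point. The path began from one initial conformer. The thermal treatment gives 44.7 kcal/mol as the free energy of activation at 298 K (Grimme's treatment of low modes). The guess of 22.0 kcal/mol for the barrier in electronic energy came out 21.8 kcal/mol too low.

A: How do the two ends compare?

B: End minus start is 0.3 kcal/mol in electronic energy, too little to call one the lower. In free energy at 298 K, the end minus the start is 0.4 kcal/mol.

A: What target stood behind the numbers?

B: The potential imitates ωB97M-V/def2-TZVPD.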